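Which bonds change in this step, and how high is its barrier?

Start with the drawing: `O=C(C(F)(F)F)[CH:1]=[CH2:7].FC(F)(F)[C:3](=[O:6])[O:5][OH:9]>>O=C(C(F)(F)F)[C@H:1]1[CH2:7][O:9]1.FC(F)(F)[C:3]([OH:6])=[O:5]`. As drawn, from left to right, this step is an epoxidation of an alkene by a peracid (the Prilezhaev reaction).

Look at the left side of the arrow. The alkene `[CH2:7]=[CH:1]C(=O)C(F)(F)F` has its double bond between C1 and C7. C7 is a methylene end and carries two hydrogens. C1 carries one hydrogen and the carbon of a ketone carbonyl group, and that carbonyl carbon in turn carries a trifluoromethyl group. The ketone group carries no labels, and none of its bonds appears among the changes.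

Now the peracid `[O:6]=[C:3]([O:5][OH:9])C(F)(F)F`. C3 carries its own trifluoromethyl group, a double bond to O6 and a single bond to O5. O5 is joined to O9 by the peroxide bond, and O9 bears H9.

Next, go through the changes one bond at a time. Three bonds form and two break. The O9-O5 bond breaks, and so does the O9-H9 bond. O9 gains two new bonds, C7-O9 and C1-O9, and the new bond H9-O6 forms on the peracid's other oxygen. C7-C1 drops to a single bond. C3-O6 also drops to a single bond, and O5-C3 rises to a double bond.

What is new on the right is a three-membered ring of C1, C7 and O9 in `O=C([C@H:1]1[CH2:7][O:9]1)C(F)(F)F`, with the ketone group on C1, which is drawn as a stereocentre. Beside it stands the acid `[O:5]=[C:3]([OH:6])C(F)(F)F`, with O5 as its carbonyl oxygen and the former H9 on O6.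

Counted from the separated molecules: electronic energies, gas phase, geometries from B3LYP-D3(BJ)/def2-SVP throughout. This step's barrier reads 13.0 kcal/mol at B3LYP-D3(BJ)/def2-SVP and 14.6 kcal/mol at B3LYP-D3(BJ)/def2-TZVP, a move by +1.6 kcal/mol. Among the 176 steps of its class computed alike the median move is +1.9 kcal/mol; between +0.8 kcal/mol and +3.0 kcal/mol lie eight of ten: this step lies inside that span. A next step of this class computed alike: its barrier at B3LYP-D3(BJ)/def2-SVP plus the class's median, give or take 1.1 kcal/mol, is what to expect at B3LYP-D3(BJ)/def2-TZVP: it held in eight of ten or more of these steps. On this step itself 13.0 kcal/mol with the median added gives 14.9 kcal/mol, 0.3 kcal/mol from the 14.6 kcal/mol at B3LYP-D3(BJ)/def2-TZVP: within that allowance; with nothing added the two barriers lie 1.6 kcal/mol apart; this step is itself among the 176 steps counted.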